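In `O=[C:9]=[CH:4]Cl` the carbon C4 carries a chlorine and a hydrogen and is double-bonded to C9, which in turn carries the terminal oxygen. In `COC(=O)[CH:7]=[O:6]` the carbon C7 carries a hydrogen and the ester group and is double-bonded to O6. Chlorine and ester thus stand directly on the two carbons that are to meet. What must be settled before anything else is which bonds have to change, and the drawn reaction answers that: `O=[C:9]=[CH:4]Cl.COC(=O)[CH:7]=[O:6]>>COC(=O)[C@@H:7]1[C@@H:4](Cl)[C:9](=O)[O:6]1`. C4-C7 forms and C9-O6 forms, C4-C9 drops to a single bond, and C7-O6 drops to a single bond. The product as drawn is a four-membered lactone ring, with the chlorine and the ester group on neighbouring ring carbons.

Where, then, is the fork? The same bonds change on both paths, and the two paths go by the names of their products. The trans lactone path ends in `COC(=O)[C@H:7]1[O:6][C:9](=O)[C@@H:4]1Cl`, and the cis lactone path ends in `COC(=O)[C@@H:7]1[O:6][C:9](=O)[C@@H:4]1Cl`. Reading the two drawings atom by atom, they differ in the configuration at C7 and nowhere else.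

What could separate two paths that make identical bonds? The forecaster reasoned that the chlorine would prefer to turn inward toward the developing ring during closure, a mistaken premise, since a lone-pair donor such as chlorine normally prefers to turn outward. It reasoned that the carbonyl oxygen of the ester could sit near a positively polarised C9 and stabilise the transition state electrostatically. On that reasoning, both effects should push the two substituents toward the same face, the cis arrangement. The forecaster thought that the trans path would give up one of the two effects. The forecaster expected that the cis lactone path would have the lower barrier.

What follows is electronic energy at ωB97M-V/def2-TZVP on geometries from B3LYP-D3(BJ)/def2-SVP in the gas phase wherever nothing else is named, with each barrier counted from the separated molecules. On the barriers themselves, the blind forecast that the cis lactone path would have the lower barrier does not hold: the barrier in electronic energy above the separated molecules at ωB97M-V/def2-TZVP//B3LYP-D3(BJ)/def2-SVP in the gas phase on the trans lactone path, 16.7 kcal/mol, and that on the cis lactone path, 17.0 kcal/mol, are about the same.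

A pair of barriers still says nothing about the structures behind them, and a sceptic wants those next. How far apart are the reacting atoms at each saddle point? Both transition states have the ester carbonyl group s-trans to the reacting C7-O6 double bond. One optimised structure has C4-C7 at 2.34 Å and C9-O6 at 1.84 Å at the transition state of the trans lactone path. The other has C4-C7 at 2.32 Å and C9-O6 at 1.87 Å at the transition state of the cis lactone path. Distances alone leave open how much of each bond change has taken place, and for that the bond orders are needed. The bond orders are of Wiberg's kind, in the IAO basis, at B3LYP-D3(BJ)/def2-SVP. Set side by side, the two paths are about the same in the C4-C7 distance, the share of its change in bond order that C4-C7 has made and the share of its change in bond order that C9-O6 has made, all at the transition state. The C9-O6 distance stands outside that comparison, and its two values are the ones just given. Where on the path do these structures stand? The transition state is early in both paths.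

How wide, then, is the gap between the two barriers? The barrier in electronic energy above the separated molecules at ωB97M-V/def2-TZVP//B3LYP-D3(BJ)/def2-SVP in the gas phase of the cis lactone path and that of the trans lactone path lie 0.3 kcal/mol apart, which counts as about the same. Does that gap single out one of the paths? The trans lactone path and the cis lactone path lie too close to name a winner.

What remains to be asked concerns the two ends of the check. The first question is whether the products set the paths apart. For the two lactones, the reaction energy in electronic energy between the separate, relaxed molecules of the two sides at ωB97M-V/def2-TZVP//B3LYP-D3(BJ)/def2-SVP in the gas phase on the trans lactone path, -40.4 kcal/mol, and that on the cis lactone path, -40.4 kcal/mol, are about the same. One test remains: do the two barriers stay together when the energies come from the same calculation that supplied the geometries? Here the barrier in electronic energy above the separated molecules at B3LYP-D3(BJ)/def2-SVP in the gas phase on the trans lactone path, 11.2 kcal/mol, and that on the cis lactone path, 11.2 kcal/mol, are about the same.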